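`Cl/[C:4](=[CH:6]\CCCC[CH:8]=[CH2:9])[CH:2]=[CH2:5]`

The chlorine atom stands on C4, an inner carbon of a diene whose four carbons run in the order C5, C2, C4, C6. C5 is a methylene end and C2 carries one hydrogen. C6 carries one hydrogen and the tether, a chain of four methylene groups that links it to C8. C8 and C9 make up a terminal alkene, with C9 as its methylene end. The reaction as drawn is `Cl/[C:4](=[CH:6]\CCCC[CH:8]=[CH2:9])[CH:2]=[CH2:5]>>Cl[C:4]1=[CH:2][CH2:5][CH2:9][C@H:8]2CCCC[C@@H:6]21`. As drawn, from left to right, this step is an intramolecular Diels-Alder reaction. Two bonds form, C6-C8 and C5-C9. C4-C2 rises to a double bond. C6-C4 drops to a single bond, C2-C5 drops to a single bond, and C8-C9 drops to a single bond. The product holds two six-membered rings that share one bond, and the chlorine atom stays on its carbon. The transition state of this step is trans.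

How high is the barrier of this step? How much does the number change when the energies are taken at other levels on unchanged geometries? What does a continuum medium do to it? And where does the step end?

One convention serves for the energies: unless something else is named, an energy here is an electronic energy at ωB97M-V/def2-TZVP on geometries from B3LYP-D3(BJ)/def2-SVP in the gas phase and a barrier is counted from the reactant at its lowest located minimum. The step has a barrier of 29.5 kcal/mol in electronic energy above the reactant at its lowest located minimum at ωB97M-V/def2-TZVP//B3LYP-D3(BJ)/def2-SVP in the gas phase. The calculation then keeps the structures and varies only the method that evaluates their energies. On the geometries optimised at B3LYP-D3(BJ)/def2-SVP, the saddle point's and those of the minima on both sides, the barrier in electronic energy above the reactant at its lowest located minimum in the gas phase comes to 24.5 kcal/mol at B3LYP-D3(BJ)/def2-SVP, 29.7 kcal/mol at B3LYP/6-31G(d), 27.8 kcal/mol at M06-2X/6-311+G(d,p), 30.4 kcal/mol at ωB97X-D/def2-TZVP and 29.5 kcal/mol at ωB97M-V/def2-TZVP. Each value can be read against the level of the geometries. In the first of these comparisons, set against B3LYP-D3(BJ)/def2-SVP, B3LYP/6-31G(d)//B3LYP-D3(BJ)/def2-SVP raises the barrier, counted from the reactant at its lowest located minimum, by 5.2 kcal/mol; both barriers are in electronic energy in the gas phase. In the second, set against B3LYP-D3(BJ)/def2-SVP, M06-2X/6-311+G(d,p)//B3LYP-D3(BJ)/def2-SVP raises the barrier, counted from the reactant at its lowest located minimum, by 3.3 kcal/mol; both barriers are in electronic energy in the gas phase. In the third, set against B3LYP-D3(BJ)/def2-SVP, ωB97X-D/def2-TZVP//B3LYP-D3(BJ)/def2-SVP raises the barrier, counted from the reactant at its lowest located minimum, by 5.9 kcal/mol; both barriers are in electronic energy in the gas phase.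

The remaining variation concerns the surroundings of the molecule, with two continuum models for each of two solvents. For the first solvent, going from the gas phase to a conductor-like polarizable continuum model of acetonitrile at B3LYP-D3(BJ)/def2-SVP, in electronic energy, moves the barrier, counted from the reactant at its lowest located minimum, by 0.2 kcal/mol: the two values count as about the same; going from the gas phase to the SMD (solvation model based on density) continuum model of acetonitrile at B3LYP-D3(BJ)/def2-SVP, in electronic energy, moves the barrier, counted from the reactant at its lowest located minimum, by 0.3 kcal/mol: the two values count as about the same. For the second solvent, going from the gas phase to a conductor-like polarizable continuum model of toluene at B3LYP-D3(BJ)/def2-SVP, in electronic energy, moves the barrier, counted from the reactant at its lowest located minimum, by 0.2 kcal/mol: the two values count as about the same; going from the gas phase to the SMD (solvation model based on density) continuum model of toluene at B3LYP-D3(BJ)/def2-SVP, in electronic energy, moves the barrier, counted from the reactant at its lowest located minimum, by 0.2 kcal/mol: the two values count as about the same.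

There remains the end of the path. The step ends with a reaction energy of -35.3 kcal/mol in electronic energy between the minima at the two ends of the path at B3LYP-D3(BJ)/def2-SVP in the gas phase. The step closes with a reaction energy of -37.5 kcal/mol in electronic energy between the minima at the two ends of the path at ωB97M-V/def2-TZVP//B3LYP-D3(BJ)/def2-SVP in the gas phase.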